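Which bonds have to be made and broken in `C[B:8](C)[CH2:5][C:4](c1ccc(Cl)cc1)=[O:9]>>C[B:8](C)[O:9][C:4](c1ccc(Cl)cc1)=[CH2:5]`? You have to make B8-O9 and break B8-C5. The step drawn here, read from left to right, is a 1,3-shift of boron from carbon to oxygen in an alpha-boryl ketone. What do you see in the reactant? Start at the carbonyl group: C4 carries O9 by a double bond, and its two further neighbours are the methylene carbon C5 and a benzene ring with a chlorine atom para to C4. Now look at C5: besides C4 and two hydrogens, it bears B8. How many neighbours does B8 have? Three, all of them carbons: C5 and the carbons of two methyl groups. Read along the chain B8, C5, C4, O9, and you find boron and oxygen at its two ends, with no bond between them. What is new in the product? O9 now bears B8, and C4-O9 drops to a single bond. C5-C4 rises to a double bond, and C5 is now a methylene end. Electronic energies in the gas phase, barriers from the reactant at its lowest located minimum; both levels on geometries from B3LYP-D3(BJ)/def2-SVP. 9.1 kcal/mol at B3LYP-D3(BJ)/def2-SVP, 8.4 kcal/mol at ωB97M-V/def2-TZVP: this step's barrier moves by -0.7 kcal/mol between the two. Of its class 65 steps are computed alike: for them that move has a median of -1.8 kcal/mol, and eight of ten lie between -2.7 kcal/mol and -0.8 kcal/mol: this step lies over the upper end of that span. Add the class's median to a barrier at B3LYP-D3(BJ)/def2-SVP: in eight of ten or more of these steps the sum lay within 1.0 kcal/mol of the barrier at ωB97M-V/def2-TZVP; on a next step of the class allow for as much. Left as it stands, this step's 9.1 kcal/mol at B3LYP-D3(BJ)/def2-SVP lies 0.7 kcal/mol from its barrier at ωB97M-V/def2-TZVP; the sum with the median, 7.3 kcal/mol, is 1.1 kcal/mol off, outside the allowance; on this step the median added makes the miss larger, not smaller. The 65 steps counted include this step.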